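`C=CC[N:9]=[N+:7]=[N-:4].COB(OC)[C:2]#[CH:3]`

Two bonds have to be made: N9-C2 forms and N4-C3 forms. Nothing is marked as breaking. I start there and commit to it.

Who brings which atom? The azide `C=CC[N:9]=[N+:7]=[N-:4]` carries N9, N7 and N4 in a row, as the labels in `C=CC[N:9]=[N+:7]=[N-:4]` tell me. N9 bears the allyl group, N4 is the free end with the formal negative charge, and N7 between them has the formal positive charge. The alkyne `[CH:3]#[C:2]B(OC)OC` brings C2 and C3. C2 bears the boron with its two methoxy groups, and C3 bears the hydrogen. I check this against `COB(OC)[C:2]#[CH:3]`. Good.

Now I close the ring. N9 goes to C2, N4 goes to C3, so the allyl group and the boron group end up on neighbouring ring atoms. The product is `C=CCn1nncc1B(OC)OC`, a five-membered ring of three nitrogens and two carbons. The alkene of the allyl group stays as drawn, and so does the boron with its oxygens.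

That is the step. Now the energy. How high is the climb from the complex of azide and alkyne to the saddle point? And how does that number look when other levels are applied to the same structures? I need a convention before any number: what follows is electronic energy at B3LYP-D3(BJ)/def2-SVP in the gas phase wherever nothing else is named, with each barrier counted from the complex of the two partners.

For the geometry's own level I note a 17.7 kcal/mol barrier in electronic energy above the complex of the two partners at B3LYP-D3(BJ)/def2-SVP in the gas phase. The other end of the path brings a reaction energy in electronic energy between the minima at the two ends of the path at B3LYP-D3(BJ)/def2-SVP in the gas phase that comes to -62.7 kcal/mol.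

Next I take the levels by name, one at a time. I begin with the one closest in name, which yields a 17.4 kcal/mol barrier in electronic energy above the complex of the two partners at B3LYP/6-31G(d)//B3LYP-D3(BJ)/def2-SVP in the gas phase. As for the shift, in electronic energy in the gas phase, the change from B3LYP-D3(BJ)/def2-SVP to B3LYP/6-31G(d)//B3LYP-D3(BJ)/def2-SVP moves the barrier, counted from the complex of the two partners, by 0.2 kcal/mol, which counts as about the same.

I move on to the next name and find an 18.4 kcal/mol barrier in electronic energy above the complex of the two partners at PBE0-D3(BJ)/def2-TZVP//B3LYP-D3(BJ)/def2-SVP in the gas phase. Here, in electronic energy in the gas phase, the change from B3LYP-D3(BJ)/def2-SVP to PBE0-D3(BJ)/def2-TZVP//B3LYP-D3(BJ)/def2-SVP moves the barrier, counted from the complex of the two partners, by 0.7 kcal/mol, which counts as about the same.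

Then comes a 25.2 kcal/mol barrier in electronic energy above the complex of the two partners at M06-2X/def2-TZVP//B3LYP-D3(BJ)/def2-SVP in the gas phase. Against the starting level, in electronic energy in the gas phase, the change from B3LYP-D3(BJ)/def2-SVP to M06-2X/def2-TZVP//B3LYP-D3(BJ)/def2-SVP raises the barrier, counted from the complex of the two partners, by 7.6 kcal/mol.

Two names remain. For one of them, in electronic energy in the gas phase, the change from B3LYP-D3(BJ)/def2-SVP to ωB97X-D/6-311+G(d,p)//B3LYP-D3(BJ)/def2-SVP raises the barrier, counted from the complex of the two partners, by 5.0 kcal/mol. For the other, in electronic energy in the gas phase, the change from B3LYP-D3(BJ)/def2-SVP to ωB97M-V/def2-TZVP//B3LYP-D3(BJ)/def2-SVP raises the barrier, counted from the complex of the two partners, by 5.1 kcal/mol.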